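`Nc1nc2c(c(=O)[nH]1)[n:1][c:7](-[c:9]1[cH:3]ccc[c:6]1[OH:5])[n:4]2-[c:8]1ccccc1`

How high is the barrier when the hydroxyphenyl ring on C7 swings past the fused core? Here is the molecule: `Nc1nc2c(c(=O)[nH]1)[n:1][c:7](-[c:9]1[cH:3]ccc[c:6]1[OH:5])[n:4]2-[c:8]1ccccc1`. A neural network potential, OrbMol v2, did the calculation. The moving part is C9-C7, the bond joining the hydroxyphenyl ring to the five-membered ring of the fused core. What happens here is a turn about the bond between two aromatic rings, through the plane. Next to the axis, C6 bears a hydroxy group, C3 bears a hydrogen, N4 bears an aryl ring and N1 is bare.

The forecaster, with only the drawing and the motion to go on, began by treating the two ortho sides of the ring separately. It pictured the hydroxyl on C6 aiming H5 at N1, a hydrogen bond helped along by conjugation through C9-C7, and took the start to be an almost flat hydrogen-bonded form. On the other side it saw H3 on C3 facing N4, and it stood the phenyl ring on N4 nearly perpendicular to the core, leaving H3 a soft contact with C8. It reasoned that this contact would keep the ring from lying fully flat, while the hydrogen bond would hold the twist well below what the ring would adopt without the hydroxyl. It then read the motion as a pass through the flat form with C6 still beside N1, from one shallow minimum to its mirror image. With the hydrogen bond intact and conjugation peaking at the flat point, it judged that most of the cost of H3 pressing on C8 would be offset, leaving a tiny barrier and a broad, shallow well.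

Now for what the calculation gave, geometry first. Going through the plane brings C6 past N1 and C3 past N4. A second flat form, C6 beside N4, was left out. The angle between the two ring planes is about 25° before the turn, 0° at the saddle point and about 25° after the turn. The forecast of 20° for the twist at the start was about 5° too narrow. Where C6 passes N1, the nearest approach is H5···N1 at 1.70 Å. Where C3 passes N4, H3···C8 closes to 2.34 Å at the saddle point. C9-C7 is 1.47 Å at all three points. N4-C8 turns as well on the way. Numbers mean electronic energy, gas phase, with barriers from the starting form. The whole turn costs a 0.8 kcal/mol barrier. Only one starting conformer was followed. 0.1 kcal/mol parts the two ends, which count as level. The forecast of 0.7 kcal/mol for the barrier was 0.1 kcal/mol too low. The potential was trained on ωB97M-V/def2-TZVPD.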